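`CCC(=O)/[CH:7]=[CH:1]/[CH:5]=[CH:8]/COC[CH:4]=[CH2:2]`

The job is to make C8-C4 and C7-C2, and the drawing to read them from is `CCC(=O)/[CH:7]=[CH:1]/[CH:5]=[CH:8]/COC[CH:4]=[CH2:2]>>CCC(=O)[C@@H:7]1[CH2:2][C@H:4]2COC[C@@H:8]2[CH:5]=[CH:1]1`.

As drawn, from left to right, this step is an intramolecular Diels-Alder reaction.

The reactant is an open-chain ketone. Its carbonyl carbon carries an ethyl group on one side and C7 on the other. The four carbons C7, C1, C5 and C8 form the diene, with double bonds at C1-C7 and C8-C5 and a single bond at C5-C1 between them. C8 carries a methylene group, which leads through an ether oxygen and a second methylene group to C4. C4 and C2 make up the vinyl group at the far end of the chain, with C2 as its terminal methylene carbon.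

The product has two rings sharing C8-C4. The six-membered all-carbon ring holds C7, C2, C4, C8, C5 and C1. The five-membered ring holds C4, C8, the two methylene groups and the oxygen. C8-C4 is a new bond, and C7-C2 is a new bond. No atom loses its partner outright. C1-C7 drops to a single bond, C8-C5 drops to a single bond, C4-C2 drops to a single bond, and C5-C1 rises to a double bond. In the product, C7 bears the ketone group and one hydrogen, and C7, C4 and C8 are drawn as stereocentres.

Both levels are run on one set of geometries, from B3LYP-D3(BJ)/def2-SVP; a reaction energy is the difference between the reactant and the product, each at its lowest located minimum; the comparison is of electronic energies in the gas phase. At B3LYP-D3(BJ)/def2-SVP this step's reaction energy is -28.3 kcal/mol; at B3LYP-D3(BJ)/def2-TZVP it is -22.1 kcal/mol; the shift is +6.2 kcal/mol. Among the 360 steps counted for this class, the median shift is +6.1 kcal/mol and eight of ten fall between +5.0 kcal/mol and +7.9 kcal/mol; among those counted, this step lies inside that span. On a further step of the class, add 6.1 kcal/mol to the value at B3LYP-D3(BJ)/def2-SVP, and the result estimates its reaction energy at B3LYP-D3(BJ)/def2-TZVP; the margin is 1.8 kcal/mol, as far as that span reaches from the median; the margin is on the shift between the two levels alone, not on how accurate either level is. For this step the rule yields -28.3 kcal/mol plus 6.1 kcal/mol, that is -22.2 kcal/mol; the value computed at B3LYP-D3(BJ)/def2-TZVP is -22.1 kcal/mol; 0.1 kcal/mol apart, inside the margin. With the geometries unchanged, a better level, ωB97M-V/def2-TZVP, gives this step a reaction energy of -33.0 kcal/mol.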